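A: The forecaster had the drawn structures, the list of bonds that change, and the method and medium. It had no number from the calculation. The reactant is `[CH3:3][CH:6]([NH2:1])C[C:5](=[O:2])O` and the product is `[H]/N=C/CC(C)(O)O`.

B: What do the structures alone demand?

A: The methyl carbon C3 leaves the carbon that bears the amine, so C3-C6 breaks. It lands on the carboxyl carbon, so C5-C3 forms. The hydrogen H1 moves from nitrogen to the carbonyl oxygen: N1-H1 breaks and O2-H1 forms. The product is drawn with an imine at C6 and N1, and with two hydroxyl groups and the methyl group on C5.

B: How did the forecaster reach a barrier from that?

A: The forecaster reasoned that the methyl group must bridge two carbons across the methylene. It thought a saturated carbon would hold such a bridging position less comfortably than a hydrogen would. The forecaster held that no cationic or radical centre would ease the cost. It expected the hydrogen transfer through the six-membered arrangement to be geometrically easy, and it expected that transfer to compensate only in part. The barrier should therefore be very high, in the forecaster's view.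

B: And the geometry at the saddle point?

A: The forecaster expected the departing methyl carbon to sit at a long partial-bond distance from C6. It pictured H1 somewhere along its way, with the bond to nitrogen expected to be clearly stretched. The forecaster judged bond making and bond breaking to be roughly balanced, so it expected a central transition state.

B: Then the calculation. What does the saddle point look like?

A: The reacting atoms form a ring of six. The calculation gives lengths of 2.05 Å for C5-C3 and 1.61 Å for O2-H1 and 2.44 Å for C3-C6 and 1.08 Å for N1-H1 at the transition state. For reference, the path starts with C3-C6 at 1.54 Å at the reactant end of the path and N1-H1 at 1.02 Å. The mode that crosses the saddle has a single imaginary frequency of 665i cm-1.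

B: How far has each bond changed?

A: A convention comes with that: charges are IAO charges and bond orders are Wiberg bond orders in the IAO basis, at B3LYP-D3(BJ)/def2-SVP. According to the calculation, C3-C6 has covered 78% of the way to its product bond order at the transition state, and C5-C3 has covered 49% of the way to its product bond order. On the hydrogen side, N1-H1 has covered 24% of the way to its product bond order, and O2-H1 has covered 20% of the way to its product bond order.

B: So what is the average?

A: By the calculation, the four forming and breaking bonds have made 43% of their change in bond order on average, and it assigns a synchronicity of 0.67 at the transition state. As for the course of events, along the path the bonds change in one stage, and along the path C3-C6 changes before N1-H1.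

B: Where does the charge go on the migrating carbon?

A: The calculation gives C3 with a charge of -0.40 e at the reactant end of the path and then C3 with a charge of -0.58 e at the transition state.

B: Now the height.

A: The convention for energies: barriers are counted from the minimum at the reactant end of the path; unless something else is named they are given in electronic energy, in the gas phase, at ωB97M-V/def2-TZVP//B3LYP-D3(BJ)/def2-SVP. The calculation gives a barrier of 83.2 kcal/mol in electronic energy above the minimum at the reactant end of the path at ωB97M-V/def2-TZVP//B3LYP-D3(BJ)/def2-SVP in the gas phase. Across the whole step it gives a reaction energy of 20.7 kcal/mol in electronic energy between the minima at the two ends of the path at ωB97M-V/def2-TZVP//B3LYP-D3(BJ)/def2-SVP in the gas phase.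

B: Take the guesses one at a time. The barrier?

A: On the height, the blind forecast of 82.0 kcal/mol for the barrier in electronic energy above the minimum at the reactant end of the path at ωB97M-V/def2-TZVP//B3LYP-D3(BJ)/def2-SVP in the gas phase came out 1.2 kcal/mol too low, which counts as a hit.

B: The place of the saddle point on the path?

A: On that, the blind forecast that the transition state would be central holds: the saddle point is central.

B: The methyl carbon's distance from the carbon it leaves?

A: Here the blind forecast of 2.15 Å for C3-C6 at the transition state came out 0.29 Å too short.

B: And the hydrogen on nitrogen?

A: There the forecast of 1.32 Å for N1-H1 came out 0.24 Å too long.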